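What sits on the atoms that react? The reaction as drawn is `C[CH:4](O)[C:6](C)(O)[NH:7][CH2:5]N>>C[C-:6](O)/[NH+:7]=[CH:5]\N.C[CH2:4]O`. C4 carries a methyl group, a hydroxyl group and one hydrogen, and it is bonded to C6. C6 carries a methyl group and a hydroxyl group of its own, and N7 links it to C5. C5 bears an amino group and two hydrogens, and H5 is one of those two.

Now compare the two sides of the arrow. C6-C4 breaks, C5-H5 breaks, and C4-H5 forms. H5 thus passes from C5 to C4, and the one molecule separates into two. One product, `C[CH2:4]O`, contains C4 with the former H5 on it. The other, `C[C-:6](O)/[NH+:7]=[CH:5]\N`, is drawn with a formal negative charge on C6 and a formal positive charge on N7.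

The drawings end there, and a sceptic has three things left to ask. How high is the barrier of this step? How far apart in energy do the two ends of the path lie? And is a number found at one level still the number at another?

The saddle point and the minima on both sides were optimised at B3LYP-D3(BJ)/def2-SVP, and every other level is a single-point calculation on those optimised structures. The level is B3LYP-D3(BJ)/def2-SVP in the gas phase and the energies are given in electronic energy, unless something else is named; a barrier is counted from the minimum at the reactant end of the path. For this step the calculation finds a 78.3 kcal/mol barrier in electronic energy above the minimum at the reactant end of the path at B3LYP-D3(BJ)/def2-SVP in the gas phase. Beside it stands a reaction energy in electronic energy between the minima at the two ends of the path at B3LYP-D3(BJ)/def2-SVP in the gas phase that comes to 43.1 kcal/mol.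

Is that barrier tied to the level that produced it? A first single point on the same structures brings a 78.0 kcal/mol barrier in electronic energy above the minimum at the reactant end of the path at B3LYP/def2-SVP//B3LYP-D3(BJ)/def2-SVP in the gas phase. For the two ends of the path there is a reaction energy in electronic energy between the minima at the two ends of the path at B3LYP/def2-SVP//B3LYP-D3(BJ)/def2-SVP in the gas phase that comes to 40.6 kcal/mol. Set against B3LYP-D3(BJ)/def2-SVP, B3LYP/def2-SVP//B3LYP-D3(BJ)/def2-SVP moves the barrier, counted from the minimum at the reactant end of the path, by 0.3 kcal/mol, which counts as about the same, both in electronic energy in the gas phase.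

Two further levels remain. What does M06-2X/def2-TZVP make of the same structures? Its answer is a 90.1 kcal/mol barrier in electronic energy above the minimum at the reactant end of the path at M06-2X/def2-TZVP//B3LYP-D3(BJ)/def2-SVP in the gas phase, and for the ends of the path the calculation has a reaction energy in electronic energy between the minima at the two ends of the path at M06-2X/def2-TZVP//B3LYP-D3(BJ)/def2-SVP in the gas phase that comes to 52.6 kcal/mol. Set against B3LYP-D3(BJ)/def2-SVP, M06-2X/def2-TZVP//B3LYP-D3(BJ)/def2-SVP raises the barrier, counted from the minimum at the reactant end of the path, by 11.8 kcal/mol, both in electronic energy in the gas phase.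

And what does ωB97M-V/def2-TZVP make of them? This step then shows a 90.6 kcal/mol barrier in electronic energy above the minimum at the reactant end of the path at ωB97M-V/def2-TZVP//B3LYP-D3(BJ)/def2-SVP in the gas phase. Its two ends are separated by a reaction energy in electronic energy between the minima at the two ends of the path at ωB97M-V/def2-TZVP//B3LYP-D3(BJ)/def2-SVP in the gas phase that comes to 54.9 kcal/mol. Set against B3LYP-D3(BJ)/def2-SVP, ωB97M-V/def2-TZVP//B3LYP-D3(BJ)/def2-SVP raises the barrier, counted from the minimum at the reactant end of the path, by 12.3 kcal/mol, both in electronic energy in the gas phase.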